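Look at which groups sit on the reacting atoms in `c1coc(/[CH:7]=[CH:9]/[CH2:4][S:6][C:3]#[N:2])n1>>c1coc([C@@H:7]([N:2]=[C:3]=[S:6])[CH:9]=[CH2:4])n1`. On the left, C7 carries a five-membered ring holding oxygen and nitrogen, and a double bond joins it to C9. C9 is bonded to C4, a methylene group bearing S6, and S6 carries the cyano group, made up of C3 and N2. What must change? N2-C7 forms and S6-C4 breaks. C4-C9 rises to a double bond, C9-C7 drops to a single bond, and C3-S6 rises to a double bond, while N2-C3 is drawn triple on the left and double on the right. On the right, C7 carries the ring, N2 and C9.

As drawn, from left to right, this step is a [3,3]-sigmatropic rearrangement of an allylic cyanate or thiocyanate to an isocyanate or isothiocyanate.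

Which atoms make up the saddle point? The reacting atoms form a ring of six atoms there: N2, C3, S6, C4, C9 and C7. That saddle point and the minima on both sides were optimised at B3LYP-D3(BJ)/def2-SVP, and every other level you meet here is a single point on those geometries. Now the open questions. How high is the barrier, and how far does that number differ from level to level? And what of the reaction energy?

The level here is B3LYP-D3(BJ)/def2-SVP in the gas phase and the kind of energy electronic energy, save where another is named; a barrier is measured from the reactant at its lowest located minimum. What stands at the geometry's own level? The calculation gives an 18.4 kcal/mol barrier at B3LYP-D3(BJ)/def2-SVP in the gas phase, in electronic energy, above the reactant at its lowest located minimum. The two ends of the step are separated by a -3.7 kcal/mol reaction energy at B3LYP-D3(BJ)/def2-SVP in the gas phase, in electronic energy, between the reactant and the product, each at its lowest located minimum.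

Now exchange the basis set alone. This step then comes to a 17.9 kcal/mol barrier at B3LYP-D3(BJ)/6-31G(d)//B3LYP-D3(BJ)/def2-SVP in the gas phase, in electronic energy, above the reactant at its lowest located minimum. In electronic energy in the gas phase, the change from B3LYP-D3(BJ)/def2-SVP to B3LYP-D3(BJ)/6-31G(d)//B3LYP-D3(BJ)/def2-SVP moves the barrier, counted from the reactant at its lowest located minimum, by 0.5 kcal/mol, which counts as about the same. Its ends are separated by a -0.8 kcal/mol reaction energy at B3LYP-D3(BJ)/6-31G(d)//B3LYP-D3(BJ)/def2-SVP in the gas phase, in electronic energy, between the reactant and the product, each at its lowest located minimum.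

Next come the two levels with no correction term in their names, one basis set after the other. The basis set of the geometry's level brings a 20.3 kcal/mol barrier at B3LYP/def2-SVP//B3LYP-D3(BJ)/def2-SVP in the gas phase, in electronic energy, above the reactant at its lowest located minimum. In electronic energy in the gas phase, the change from B3LYP-D3(BJ)/def2-SVP to B3LYP/def2-SVP//B3LYP-D3(BJ)/def2-SVP raises the barrier, counted from the reactant at its lowest located minimum, by 1.9 kcal/mol. Beside it stands a -3.6 kcal/mol reaction energy at B3LYP/def2-SVP//B3LYP-D3(BJ)/def2-SVP in the gas phase, in electronic energy, between the reactant and the product, each at its lowest located minimum. The other basis set brings a 19.9 kcal/mol barrier at B3LYP/6-31G(d)//B3LYP-D3(BJ)/def2-SVP in the gas phase, in electronic energy, above the reactant at its lowest located minimum. In electronic energy in the gas phase, the change from B3LYP-D3(BJ)/def2-SVP to B3LYP/6-31G(d)//B3LYP-D3(BJ)/def2-SVP raises the barrier, counted from the reactant at its lowest located minimum, by 1.5 kcal/mol. Beside that stands a -0.7 kcal/mol reaction energy at B3LYP/6-31G(d)//B3LYP-D3(BJ)/def2-SVP in the gas phase, in electronic energy, between the reactant and the product, each at its lowest located minimum.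

What remains? Two levels remain, each with a functional of its own, and the first with a new basis set too. The first yields a 23.4 kcal/mol barrier at PBE0-D3(BJ)/def2-TZVP//B3LYP-D3(BJ)/def2-SVP in the gas phase, in electronic energy, above the reactant at its lowest located minimum. In electronic energy in the gas phase, the change from B3LYP-D3(BJ)/def2-SVP to PBE0-D3(BJ)/def2-TZVP//B3LYP-D3(BJ)/def2-SVP raises the barrier, counted from the reactant at its lowest located minimum, by 5.0 kcal/mol. Its ends are separated by a -0.1 kcal/mol reaction energy at PBE0-D3(BJ)/def2-TZVP//B3LYP-D3(BJ)/def2-SVP in the gas phase, in electronic energy, between the reactant and the product, each at its lowest located minimum. The second yields a 26.1 kcal/mol barrier at ωB97X-D/def2-SVP//B3LYP-D3(BJ)/def2-SVP in the gas phase, in electronic energy, above the reactant at its lowest located minimum. In electronic energy in the gas phase, the change from B3LYP-D3(BJ)/def2-SVP to ωB97X-D/def2-SVP//B3LYP-D3(BJ)/def2-SVP raises the barrier, counted from the reactant at its lowest located minimum, by 7.7 kcal/mol. Its ends are separated by a -4.7 kcal/mol reaction energy at ωB97X-D/def2-SVP//B3LYP-D3(BJ)/def2-SVP in the gas phase, in electronic energy, between the reactant and the product, each at its lowest located minimum.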